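Let us put the open chain on the board and read it before we ask for any energy. The starting structure is `C/[N:1]=[C:2](C)/[C:4](C)=[CH:3]\O`. N1 carries a methyl group and is doubly bonded to C2, C2 carries a methyl group of its own, C4 carries another, and C3 at the end of the chain holds a hydroxyl group and one hydrogen. The chain N1, C2, C4, C3 has four atoms, and when its two ends meet we get a ring of four atoms.

What has to happen is plain from the drawing. C3-N1 forms. C4-C3 drops to a single bond. C2-C4 rises to a double bond. C2-N1 drops to a single bond. Written out whole for path 1 this is `C/[N:1]=[C:2](C)/[C:4](C)=[CH:3]\O>>C[N:1]1[C@@H:3](O)[C:4](C)=[C:2]1C`.

Where is the fork? There is none: the bonds that change are the same four on both paths, and the paths are one and the same reaction. Path 1 ends at `C[C:4]1=[C:2](C)[N:1](C)[C@H:3]1O`, with a definite configuration written at C3. Path 2 ends at `C[C:4]1=[C:2](C)[N:1](C)[CH:3]1O`, with the configuration at that carbon left open. C3 is the only stereocentre of the ring, and the reaction gives both enantiomers. Any gap between the paths' numbers comes only from the shapes of the structures computed, not from the hand or stereo mark drawn.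

From the structures alone, a forecaster reasoned that the open chain is achiral and that the two senses of closing it would give mirror-image transition states. It reasoned that such mirror images should have equal energy. The forecaster concluded that path 2 would be either the transition state of path 1 itself or its mirror image. In the forecaster's view the hydroxyl and methyl groups would bear on the height of both climbs alike. It thought that any residual gap could come only from a different rotamer of the hydroxyl group or of the methyl group on nitrogen.

Now we follow each path to its saddle point, where the reacting atoms form the ring of four. We need a yardstick for how far a bond has come: the bond orders are of Wiberg's kind, in the IAO basis, at B3LYP-D3(BJ)/def2-SVP. The calculation finds that C3-N1 has covered 46% of the way to its product bond order at the transition state of path 1, and that C3-N1 has covered 46% of the way to its product bond order at the transition state of path 2. On the place of the saddle point along the way, the transition state is central in both paths.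

Next we ask how high the climb is, and we fix the convention once: the level is ωB97M-V/def2-TZVP//B3LYP-D3(BJ)/def2-SVP in the gas phase and the energies are given in electronic energy, unless something else is named; a barrier is counted from the minimum at the reactant end of the path. On the two climbs, the blind forecast that the two barriers would come out about the same holds: the barrier in electronic energy above the minimum at the reactant end of the path at ωB97M-V/def2-TZVP//B3LYP-D3(BJ)/def2-SVP in the gas phase on path 1, 41.4 kcal/mol, and that on path 2, 41.4 kcal/mol, are about the same. As the calculation has it, the barrier in electronic energy above the minimum at the reactant end of the path at ωB97M-V/def2-TZVP//B3LYP-D3(BJ)/def2-SVP in the gas phase of path 2 and that of path 1 lie 0.0 kcal/mol apart, which counts as about the same. The geometry's own level gives a barrier of 39.5 kcal/mol in electronic energy above the minimum at the reactant end of the path at B3LYP-D3(BJ)/def2-SVP in the gas phase on path 1. It also gives a barrier of 39.5 kcal/mol in electronic energy above the minimum at the reactant end of the path at B3LYP-D3(BJ)/def2-SVP in the gas phase on path 2. On the far side of the saddle point, the reaction energy in electronic energy between the minima at the two ends of the path at ωB97M-V/def2-TZVP//B3LYP-D3(BJ)/def2-SVP in the gas phase on path 1, 6.7 kcal/mol, and that on path 2, 6.7 kcal/mol, are about the same.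

What does that leave us for a verdict? By the calculation, path 1 and path 2 come out alike, and since they are the same reaction there is no winner to name.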